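The forecaster had the structures, the list of bonds that change, the level and the medium in front of it. It had no energy, no length and no bond order from the calculation.

The reactant `O=[C:6]1[O:3][C@H:1]2[C:7](c3ccco3)=[CH:8][C@@H:9]1[CH:2]=[C:5]2C(F)(F)F` is a bridged bicyclic lactone built on a six-membered carbocycle. The bridgehead carbons are C1 and C9, and the lactone unit spans them: the carbonyl carbon C6 is bonded to C9, and the ring oxygen O3 is bonded to C1. One double bond joins C2 and C5, and C5 bears the trifluoromethyl group. A second double bond joins C7 and C8, and C7 bears the furan ring. The two bonds that break are C9-C6 and C1-O3. Carbon dioxide leaves, and the six ring carbons remain as the benzene ring of `FC(F)(F)c1cccc(-c2ccco2)c1`.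

The step drawn here, read from left to right, is a retro-Diels-Alder loss of carbon dioxide from the bicyclic adduct of a 2-pyrone and an alkyne.

From these structures the forecaster reasoned that the carbon-oxygen bridge bond was the weaker and more polarizable of the two. It argued that the furyl-substituted alkene next to C1 would stabilize the partial positive character left there. It expected O3 to carry the developing negative character well. The forecaster concluded that C1-O3 would be stretched further than C9-C6 at the transition state.

The forecaster judged the driving force to be very large, since a bicyclic skeleton would give way to a benzene ring and a very stable linear molecule. It reasoned that such a driving force would keep the geometry from going far along the path. It also reasoned that both bonds would have to stretch well beyond their normal lengths for the ring to flatten. The forecaster concluded that the transition state would be central.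

For the barrier, the forecaster reasoned that forming the benzene ring should ease the step. The trifluoromethyl group on C5 was thought to raise the barrier somewhat by withdrawing electron density from the developing ring. The furyl group was thought to compensate in part by donating into that ring.

The saddle point itself comes first. The calculation locates it with a single imaginary frequency of 623i cm-1, and the path runs in one stage. Of the stretching of the two breaking bonds in the imaginary mode, C9-C6 makes up 50%.

For the carbon-oxygen bridge bond, the optimised structures have C1-O3 at 1.46 Å at the reactant end of the path and C1-O3 at 1.90 Å at the transition state. The forecast of 2.20 Å for C1-O3 came out 0.30 Å too long.

For the carbon-carbon bridge bond, the computed geometry shows C9-C6 at 1.55 Å at the reactant end of the path and C9-C6 at 1.79 Å at the transition state. The forecast of 2.10 Å for C9-C6 came out 0.31 Å too long.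

Lengths are one measure of the saddle point, and the bonding offers another. By bond order is meant the Wiberg bond order in the IAO basis, by charge the IAO charge, at B3LYP-D3(BJ)/def2-SVP. How far have the bonds come at the saddle point? The bond order of C9-C6 at the transition state, 0.60, is larger than that of C1-O3, 0.47. In the carbon ring, the bonds at C9 show a C9-C2 bond order of 1.12 at the transition state and a C9-C8 bond order of 1.12. The bonds at C1 show a C5-C1 bond order of 1.15 and a C1-C7 bond order of 1.13. The remaining two ring bonds show a C2-C5 bond order of 1.65 and a C8-C7 bond order of 1.60. In the departing fragment the calculation has an O3-C6 bond order of 1.41. C9-C6 has covered 33% of the way to its product bond order, and C1-O3 has covered 48% of the way to its product bond order. The two breaking bonds have made 41% of their change in bond order on average. The blind forecast that the transition state would be central holds: the saddle point is central.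

The energies remain. For these, barriers are counted from the reactant at its lowest located minimum; unless something else is named they are given in electronic energy, in the gas phase, at ωB97M-V/def2-TZVP//B3LYP-D3(BJ)/def2-SVP. For the whole change the calculation arrives at a reaction energy in electronic energy between the separate, relaxed molecules of the two sides at ωB97M-V/def2-TZVP//B3LYP-D3(BJ)/def2-SVP in the gas phase that comes to -44.2 kcal/mol. For the climb to the saddle point, the computed figure is a barrier of 20.8 kcal/mol in electronic energy above the reactant at its lowest located minimum at ωB97M-V/def2-TZVP//B3LYP-D3(BJ)/def2-SVP in the gas phase. The blind forecast of 28.0 kcal/mol for the barrier in electronic energy above the reactant at its lowest located minimum at ωB97M-V/def2-TZVP//B3LYP-D3(BJ)/def2-SVP in the gas phase came out 7.2 kcal/mol too high.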